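`C[C@@:4]1(c2ccccc2)[CH:6]=[CH:3][CH2:9][S:5]1(=O)=O`

The bonds to be made and broken, among C3, C4, C6, C9 and S5, stand in `C[C@@:4]1(c2ccccc2)[CH:6]=[CH:3][CH2:9][S:5]1(=O)=O>>C/[C:4](c1ccccc1)=[CH:6]/[CH:3]=[CH2:9].O=[S:5]=O`. As drawn, from left to right, this step is a cheletropic loss of sulfur dioxide from a 3-sulfolene to a diene. Two bonds break, C4-S5 and C9-S5, and both end at the sulfur atom S5. No bond appears between atoms that are unbonded in the reactant: the other three changes lie along the carbon chain C4-C6-C3-C9, whose atoms are already joined. The reactant `C[C@@:4]1(c2ccccc2)[CH:6]=[CH:3][CH2:9][S:5]1(=O)=O` is a five-membered ring of four carbon atoms and one sulfur atom. S5 carries two doubly bonded oxygen atoms, and its two ring neighbours are C4 and C9. C4 is a stereocentre: besides S5 and C6 it bears a methyl group and a phenyl group. C6 and C3 each bear one hydrogen and are joined by the ring's double bond. C9 is a methylene group between C3 and S5, with two hydrogens and no other substituent. On the way to the products, C4-C6 rises to a double bond, C3-C9 rises to a double bond, and C6-C3 drops to a single bond. The diene `[CH2:9]=[CH:3]/[CH:6]=[C:4](/C)c1ccccc1` is an open chain, with C4 bearing the methyl and phenyl groups at one end and C9 a methylene end at the other; as drawn, the methyl group on C4 stands trans to C3 across C4-C6. S5 keeps its two oxygen atoms and becomes a separate molecule, sulfur dioxide, `O=S=O`. On geometries from B3LYP-D3(BJ)/def2-SVP throughout: electronic energies in the gas phase, with barriers from the reactant at its lowest located minimum. The barrier of this step: 17.7 kcal/mol at B3LYP-D3(BJ)/def2-SVP; 31.6 kcal/mol at ωB97M-V/def2-TZVP; the move, +13.9 kcal/mol. Its class, 477 steps computed alike, has a median of +14.2 kcal/mol for that change, with eight of ten from +13.2 kcal/mol to +15.4 kcal/mol: this step lies inside that span. In eight of ten or more of these steps the class's median, added to the barrier at B3LYP-D3(BJ)/def2-SVP, gave the barrier at ωB97M-V/def2-TZVP to within 1.2 kcal/mol: on a next step of the class computed alike allow for that much. For this step the sum is 31.9 kcal/mol and the barrier at ωB97M-V/def2-TZVP 31.6 kcal/mol: 0.3 kcal/mol apart, within the allowance.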